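The bonds to be made and broken are read off the labelled atoms of `C[C:2]#[N+:6][CH2-:5].c1cncc([C:8]#[CH:3])c1>>C[C:2]1=[N:6][CH2:5][C:8](c2cccnc2)=[CH:3]1`. The step drawn here, read from left to right, is a 1,3-dipolar cycloaddition of a nitrile ylide to an alkyne. One molecule is the ylide: C2 carries a methyl group and is triply bonded to N6, which bears the formal positive charge, and N6 is joined to C5, a methylene end with the formal negative charge. The other molecule is a terminal alkyne on a pyridine ring: C8 is attached to a ring carbon separated from the ring nitrogen by one carbon atom, and C3 carries the alkyne hydrogen. Two bonds form, C2-C3 and C5-C8, and no drawn bond breaks. C5 bonds to the alkyne carbon that bears the pyridine ring, and C2 bonds to the alkyne carbon that bears hydrogen. The triple bond C3-C8 is drawn double in the product. The product is a neutral five-membered ring with one nitrogen, N6, which is doubly bonded to C2.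

Every structure stays as optimised in the gas phase; a solvent model changes the energy alone; barriers are told in electronic energy, at B3LYP-D3(BJ)/def2-SVP; barriers are heights above the separated molecules. This step has a barrier of 3.7 kcal/mol in the gas phase and one of 4.2 kcal/mol in a conductor-like polarizable continuum model of toluene: the change of medium shifts the barrier by +0.5 kcal/mol. In the class as counted, 305 steps, a median shift of +1.0 kcal/mol is found, and a span of +0.6 kcal/mol to +1.4 kcal/mol for eight of ten; this step, itself counted, lies below that span. With a further step of the class in view, its barrier in the gas phase plus 1.0 kcal/mol stands for the one in the conductor-like model of toluene, in most cases within 0.4 kcal/mol (so far does the span reach from its median); such a margin leaves the continuum model's own error aside. For the step at hand, 3.7 kcal/mol plus 1.0 kcal/mol gives 4.7 kcal/mol; computed in the conductor-like model of toluene, the barrier is 4.2 kcal/mol; the two lie 0.5 kcal/mol apart, outside the margin; with nothing added the gap would be the same, 0.5 kcal/mol.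

How often such an estimate holds was counted on some computed cases of the class; for further cases it may hold less often.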